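`CC[C@@:6]1(c2ccccc2OC)[CH2:7][C:9](=O)[O:5]1>>CC[C:6](c1ccccc1OC)=[O:5].O=[C:9]=[CH2:7]`

`CC[C@@:6]1(c2cc(F)cc(F)c2)[CH2:7][C:9](=O)[O:5]1>>CC[C:6](c1cc(F)cc(F)c1)=[O:5].O=[C:9]=[CH2:7]`

The pair shown is made of two reactions of a single class: from left to right as drawn, a [2+2] cycloreversion of a beta-lactone to a ketene and a carbonyl compound each time.

What stays the same in both: in the 2-methoxyphenyl member and in the 3,5-difluorophenyl member the left-hand side is a single molecule with a four-membered ring of three carbons and one oxygen, and the right-hand side is two molecules, a ketone and ketene. The ring runs O5, C6, C7, C9 and back to O5. C7 is a methylene, C9 carries the carbonyl oxygen outside the ring, and C6 carries an ethyl group and a substituted phenyl ring. On the right-hand side, C6 and O5 belong to the ketone, while C7 and C9 belong to ketene, with C9 still bearing its carbonyl oxygen. Two ring bonds are gone: C7-C6 breaks and O5-C9 breaks. The right-hand side has two double bonds that the left-hand side lacks: C6-O5 rises to a double bond and C7-C9 rises to a double bond.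

The one changed group is the substituted phenyl ring. On both sides it sits directly on C6, an atom whose bonds change, and on the right-hand side it belongs to the ketone. In the 2-methoxyphenyl member the methoxy group stands on the ring carbon next to the attachment carbon. In the 3,5-difluorophenyl member the two fluorines stand on the two meta carbons, each with one ring carbon between it and the attachment carbon.

Right-hand side less left-hand side, taken between the separate, relaxed molecules of the two sides: that is either member's reaction energy; two reaction energies within 1.0 kcal/mol of each other are too close to call; otherwise the more negative one is named as the lower; in the solvent model no structure is relaxed again: reactants and products stand as optimised in the gas phase; the reaction energies compared are electronic ones, from the single level B3LYP-D3(BJ)/def2-SVP.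

The reaction energies in the gas phase are 28.5 kcal/mol (the 2-methoxyphenyl member) and 26.3 kcal/mol (the 3,5-difluorophenyl member), so that the 3,5-difluorophenyl member lies 2.2 kcal/mol lower.

The 2-methoxyphenyl member has a reaction energy of 28.3 kcal/mol in a conductor-like polarizable continuum model of toluene, the 3,5-difluorophenyl member one of 26.4 kcal/mol; the difference comes to 1.9 kcal/mol, and the lower value belongs to the 3,5-difluorophenyl member.

Subtracting the 2-methoxyphenyl member's reaction energy from the 3,5-difluorophenyl member's gives the energy of a formal exchange: the 3,5-difluorophenyl member's reaction forwards, the 2-methoxyphenyl member's backwards.

The step from the gas phase to the conductor-like model of toluene changes the reaction energy of the 2-methoxyphenyl member by -0.2 kcal/mol and that of the 3,5-difluorophenyl member by +0.1 kcal/mol; the difference between the two changes by 0.3 kcal/mol, from -2.2 kcal/mol to -1.9 kcal/mol.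

In this class, where 170 pairs of 138 reactions are counted, the median shift of a reaction energy is 0.2 kcal/mol in size, the median change of a difference 0.2 kcal/mol; eight in ten differences change by 0.5 kcal/mol or less; a lower member can be named in the gas phase in 136 pairs: in the conductor-like model of toluene the same member is lower in 135, the other in none, and the call is too close in 1; this pair was itself counted.

If a further pair from the class is to be judged, take the difference as it stands in the gas phase and use that value in the conductor-like model of toluene: eight pairs out of ten stay within 0.5 kcal/mol; of the 136 ranked pairs the ranking survives in 135; single reaction energies are shifted no more than differences in this class: 0.2 kcal/mol against 0.2 kcal/mol in the median; the 0.5 kcal/mol reflects how the differences scatter, not how accurate the continuum model is.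

In this pair the difference changes by 0.3 kcal/mol, within the rule's 0.5 kcal/mol; the 3,5-difluorophenyl member stays the lower member, in the gas phase and in the conductor-like model of toluene.

How often such an estimate holds was counted on some computed cases of the class; for further cases it may hold less often.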